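Start with what the drawing shows. The reactant `CC(=O)[c:1]1[cH:4][cH:6][c:13]([O:7][CH2:5][CH:8]=[CH2:10])[cH:12][cH:11]1` is a benzene ring with two substituents: an acetyl group on C1 and, opposite it on C13, an oxygen O7 that carries an allyl chain made of C5, C8 and C10. C6 is the ring carbon next to C13, and it bears a hydrogen. In the product `CC(=O)[C:1]1=[CH:4][C@H:6]([CH2:10][CH:8]=[CH2:5])[C:13](=[O:7])[CH:12]=[CH:11]1` the allyl chain has moved from oxygen to that carbon and has turned end for end.

Two bonds are exchanged. O7-C5 breaks. C6-C10 forms. Around them the drawn double bonds shift: C13-O7 rises to a double bond and so makes a ketone, C5-C8 rises to a double bond, and C8-C10 drops to a single bond. The six reacting atoms O7, C5, C8, C10, C6 and C13 make up a ring at the transition state, and the calculation finds it in a chair shape.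

What would one expect from the structures alone? The forecaster reasoned that the ring gives up its benzene-type stabilisation on the way to the dienone, so that the transition state should carry a share of that cost. It thought that the acetyl group would pull electron density away from the ring carbon that has to take up the allyl end, and it expected this to push the barrier up slightly. The forecaster judged the carbon-oxygen bond to be weak and polarised, while the new carbon-carbon bond should need the ring to be disturbed beforehand. On the position of the transition state the forecaster argued that an energy-costing step of this kind should have it near the middle. The forecaster pictured a single pass with no hidden intermediate.

Now the path itself, with two conventions. For the energies, barriers are counted from the minimum at the reactant end of the path; unless something else is named they are given in electronic energy, in the gas phase, at B3LYP-D3(BJ)/def2-SVP. For the bonds, by bond order is meant the Wiberg bond order in the IAO basis.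

The place to look at the start is the gap between C10 and C6, set against the ether bond: 4% into the stretch of the path in which the bonds change, the electronic energy at B3LYP-D3(BJ)/def2-SVP in the gas phase stands at 14.3 kcal/mol above the minimum at the reactant end of the path; C6-C10 is 2.61 Å long (bond order 0.05), O7-C5 is 1.52 Å long (0.86).

From there the question is how high the energy goes. The calculation gives a 34.9 kcal/mol barrier in electronic energy above the minimum at the reactant end of the path at B3LYP-D3(BJ)/def2-SVP in the gas phase. With the second functional on the same geometries it gives a 40.7 kcal/mol barrier in electronic energy above the minimum at the reactant end of the path at ωB97M-V/def2-TZVP//B3LYP-D3(BJ)/def2-SVP in the gas phase. On the height, the blind forecast of 32.0 kcal/mol for the barrier in electronic energy above the minimum at the reactant end of the path at B3LYP-D3(BJ)/def2-SVP in the gas phase came out 2.9 kcal/mol too low.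

Where on the path does the top lie? The calculation shows that the transition state lies at 54% of the stretch of the path in which the bonds change. On that point, the blind forecast that the transition state would be central holds: judged by how far the bond changes have come, the transition state is central.

Which of the two bonds has come further there? The bond orders say that at the transition state, O7-C5 is further along than C6-C10. On the sequence, the blind forecast that O7-C5 would change before C6-C10 along the path holds: along the path O7-C5 changes before C6-C10. On the shape of the path, the forecast that the path would run in one stage holds: along the path the bonds change in one stage.

What remains is the product end, where the same two distances are worth reading again: 100% into the stretch of the path in which the bonds change, the electronic energy at B3LYP-D3(BJ)/def2-SVP in the gas phase stands at 20.8 kcal/mol above the minimum at the reactant end of the path; C6-C10 is 1.64 Å long (bond order 0.87), O7-C5 is 2.55 Å long (0.03).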